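As drawn, the starting molecule is a conjugated chain: a terminal methylene on a carbon that carries an amino group, then an enol carbon with its hydroxyl, then an alkene carbon bonded to a carboxylic acid group.

`C=[C:2](N)/[C:9]([OH:8])=[CH:5]/C(=O)O>>[H]/[O+:8]=[C-:9]\[CH:5](C(=O)O)[C:2](=C)N`

One bond forms, C2-C5, and one breaks, C9-C2; the aminovinyl group ends up on the neighbouring carbon, and the carbon it left keeps only two neighbours in the drawn product.

In e, and in the order reactant end of the path, transition state, product end, the labelled atoms bear these IAO charges, at B3LYP-D3(BJ)/def2-SVP: O8 -0.44, -0.41, -0.33; C9 0.28, 0.01, -0.02; C2 0.10, 0.17, 0.15; C5 -0.37, -0.22, -0.24.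

C9 is the enol carbon, with the hydroxyl oxygen O8 on one side and the alkene carbon on the other, and the calculation finds that the largest shift toward negative charge among the labelled atoms on the way to the transition state is C9's: 0.27 e. C5 is the alkene carbon next to the carboxylic acid group, the atom that receives the migrating group, and here the largest shift toward positive charge among the labelled atoms on the way to the transition state is C5's: 0.15 e. Of the whole shift in charge on the labelled atoms the larger part lies before the transition state.

Once more in the order reactant end of the path, transition state, product end, the bonds that change have these Wiberg orders (IAO basis, at B3LYP-D3(BJ)/def2-SVP): C2-C5 0.00, 0.66, 0.98; C9-C2 1.04, 0.57, 0.01; C9-O8 1.22, 1.25, 1.58; C9-C5 1.53, 1.17, 0.98.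

C2, the carbon bearing the amino group and the terminal methylene, is held at the transition state in a three-membered ring with C9 and C5, while the hydroxyl oxygen sits outside that ring. Within this ring, of the bonds that form or break, C2-C5, which forms, has come furthest at the transition state, 67% of its change in bond order, and C9-C2, which breaks, least, 45%.

Reactant end of the path, transition state, product end: in that order, the sum of the Wiberg orders of the changing bonds that end at one atom: C9 (C9-C2, C9-O8 and C9-C5): 3.79, 2.99, 2.57, the transition state's neither the lowest nor the highest of the three by as much as 0.10; C5 (C2-C5 and C9-C5): 1.53, 1.83, 1.96, the transition state's neither the lowest nor the highest of the three by as much as 0.10.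

For this shift of the aminovinyl group from the enol carbon to its neighbour, the computed path has a barrier of 80.6 kcal/mol in electronic energy above the minimum at the reactant end of the path at ωB97M-V/def2-TZVP//B3LYP-D3(BJ)/def2-SVP in the gas phase.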